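`C/[C:1](O)=[N:2]\[C:5](O)=[CH:6]/C`

Which of the bonds C1-C6, C5-C6, C5-N2 and C1-N2 are made, and which are broken, in `C/[C:1](O)=[N:2]\[C:5](O)=[CH:6]/C>>C[C:1]1(O)[N:2]=[C:5](O)[CH:6]1C`?

The steps of one class all share one pattern of changing bonds between the same elements; in this step a carbon-carbon bond forms, a carbon-nitrogen single bond becomes a double bond, a carbon-carbon double bond becomes a single bond and a carbon-nitrogen double bond becomes a single bond; the members are steps that start from one molecule, taken from a public data set and computed anew. Membership goes by the changing bonds and by which of them share an atom, not by what else the molecule bears; the largest member has 10 non-hydrogen atoms.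

What does the reactant offer at these atoms? It is an open chain with no ring, running through C1, N2, C5 and C6. As drawn, C1-N2 and C5-C6 are double bonds, joined by the single bond C5-N2. C1 bears a methyl group and a hydroxyl group, C5 bears a hydroxyl group, and C6 bears a methyl group and one hydrogen. N2 bears no hydrogen.

What happens to each bond? C1 and C6 stand at the two ends of the chain, and C1-C6 is the new bond between them. C1-N2 drops to a single bond, C5-C6 drops to a single bond, and C5-N2 rises to a double bond. No bond is broken outright.

What is new in the product? It is a four-membered ring, closed through C1 and C6. C1 and C6 now each have four single bonds, and N2 is the doubly bonded nitrogen of the ring.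

Geometries from B3LYP-D3(BJ)/def2-SVP; on them electronic energies in the gas phase, barriers from the minimum at the reactant end of the path. From B3LYP-D3(BJ)/def2-SVP to ωB97M-V/def2-TZVP this step's barrier goes from 37.3 kcal/mol to 37.0 kcal/mol: by -0.3 kcal/mol. Eight of ten of the 289 steps of its class computed alike show a move between -3.4 kcal/mol and +0.7 kcal/mol, with a median of -0.8 kcal/mol: this step lies inside that span. The class moves by -0.8 kcal/mol in the median, by less than its allowance; on a single step the median may help or not; for a next step of this class computed alike, add the class's median to its barrier at B3LYP-D3(BJ)/def2-SVP and allow 2.6 kcal/mol either way for the barrier at ωB97M-V/def2-TZVP: it held in eight of ten or more of these steps. If nothing is added, this step's barrier at B3LYP-D3(BJ)/def2-SVP is 0.3 kcal/mol off the one at ωB97M-V/def2-TZVP; with the median added the sum reads 36.5 kcal/mol and misses by 0.5 kcal/mol: within the allowance; for this one step adding the median widens the miss. This step is itself among the 289 steps counted.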